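`N[C:3](=[O:6])[CH2:5][C:7](N)=O`

The ring of atoms in which the bonds change has four members at the saddle point: C3, O6, C7 and C5. What does the step start from, and what does it end in? The reaction as drawn is `N[C:3](=[O:6])[CH2:5][C:7](N)=O>>N[C:3]([O:6][C:7](N)=O)=[CH2:5]`.

In this step, as in every member of its class, a carbon-oxygen bond forms, a carbon-carbon bond breaks, a carbon-carbon single bond becomes a double bond and a carbon-oxygen double bond becomes a single bond; the members are steps that start from one molecule, all from two public data sets and recomputed here. The class takes in which changing bonds share an atom and leaves out all else in a structure; in size the members go up to 10 non-hydrogen atoms.

What is the reactant? It is malonamide, an open chain of three carbons. The methylene carbon C5 stands in the middle, bonded to two hydrogens, to C3 and to C7. C3 and C7 are both amide carbons: each bears an amino group and a doubly bonded oxygen, which on C3 is O6 and on C7 carries no label.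

Which bonds change, and between which atoms? The new bond C7-O6 forms, joining the oxygen of one amide group to the carbon of the other. C5-C7 breaks. C3-O6 drops to a single bond, and C5-C3 rises to a double bond.

What is new in the product? It is a carbamate: O6 bridges C3 and C7, C7 bears O6 in place of C5, and C5 is a methylene end on C3.

Measured from the minimum at the reactant end of the path, the two barriers share one level, B3LYP-D3(BJ)/def2-SVP in the gas phase, which also gave geometries and harmonic frequencies; in this class one molecule passes through the saddle point. No vibration is ever at rest; what all of them keep at absolute zero is the zero-point energy, and its change enters the barrier. This step's barrier: 68.0 kcal/mol in electronic energy, 65.7 kcal/mol with zero-point energy; the correction is -2.3 kcal/mol. 244 steps of the class are counted: their median correction is -2.4 kcal/mol, and four of five run from -3.3 kcal/mol to -1.3 kcal/mol; this step's correction lies inside that range. Taking 2.4 kcal/mol off the electronic barrier of each of these steps gave the one with zero-point energy to within 1.1 kcal/mol in at least four cases in five: the margin to keep. For this step the median correction gives 65.6 kcal/mol, the computed barrier 65.7 kcal/mol: a gap of 0.1 kcal/mol, inside the margin.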